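`C/[CH:6]=[N+:4](/C)[O-:3].FC(F)(F)OC[C:7]#[CH:1]>>C[C@H:6]1[N:4](C)[O:3][C:7](COC(F)(F)F)=[CH:1]1`

`C/[CH:6]=[N+:4](/C)[O-:3].c1coc(C[C:7]#[CH:1])n1>>C[C@@H:6]1[N:4](C)[O:3][C:7](Cc2ncco2)=[CH:1]1`

Each of the two reactions drawn here, read from left to right, is a 1,3-dipolar cycloaddition of a nitrone to an alkyne.

One group separates the two drawings: the methylene carbon on C7 of the alkyne carries a trifluoromethoxy group in the trifluoromethoxy member and an oxazole ring, joined through the ring carbon between oxygen and nitrogen, in the oxazol-2-yl member. The nitrone is the same molecule in both reactions. Its C6 carries a methyl group and a hydrogen and is double-bonded to N4, which holds a methyl group and O3; N4 bears the formal positive charge and O3 the formal negative one. Each alkyne is terminal, with a hydrogen on C1 and the triple bond C1-C7. Two bonds form, C6-C1 and O3-C7, and no bond is drawn as breaking. C6-N4 drops to a single bond, and C1-C7 is a double bond in the product. The changed group stands one atom away from C7: the methylene carbon lies between them. Each product is a neutral five-membered ring of C6, N4, O3, C7 and C1, with a methyl group on C6, another on N4, and the methylene carbon and its group on C7.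

A gap is called only where it is larger than 1.0 kcal/mol; both kinds of energy rest on the geometries computed at B3LYP-D3(BJ)/def2-SVP, and the harmonic frequencies are computed there too; the zero of both barriers is the separated molecules; the level and the medium stay the same throughout: B3LYP-D3(BJ)/def2-SVP, in the gas phase; the zero-point-corrected energy is the electronic energy plus the zero-point energy of the harmonic vibrations.

The barriers in electronic energy are 5.2 kcal/mol for the trifluoromethoxy member and 6.2 kcal/mol for the oxazol-2-yl member; with 1.0 kcal/mol between the two, the barriers are too close to call.

For the trifluoromethoxy member the barrier in the zero-point-corrected energy is 6.4 kcal/mol, for the oxazol-2-yl member it is 7.5 kcal/mol; the trifluoromethoxy member's is the lower by 1.1 kcal/mol.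

The change from electronic energy to the zero-point-corrected energy moves the trifluoromethoxy member's barrier by +1.2 kcal/mol and the oxazol-2-yl member's by +1.3 kcal/mol; with its sign, as the oxazol-2-yl member's barrier less the trifluoromethoxy member's, the gap reads +1.0 kcal/mol and then +1.1 kcal/mol: a move of 0.1 kcal/mol.

Over 266 counted pairs, made of 274 reactions of this class, the median size of a barrier's move is 1.2 kcal/mol, that of a gap's move 0.1 kcal/mol; 0.3 kcal/mol or less holds for eight of ten gaps; 183 of the pairs have a gap that is called in electronic energy: in the zero-point-corrected energy the order is kept in 178 of these, turned round in none and too close to call in 5; this pair is one of those counted.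

Should a further pair of this class come up, what the gap is in electronic energy serves as the estimate in the zero-point-corrected energy, and 0.3 kcal/mol is what eight of ten keep within; a barrier by itself moves by 1.2 kcal/mol in the median, at least twice as far as a gap (0.1 kcal/mol); these numbers leave aside how near the harmonic treatment comes to the truth.

Here the gap moves by 0.1 kcal/mol and so lies within the 0.3 kcal/mol that eight of ten keep; too close to call in electronic energy, the pair's order is called in the zero-point-corrected energy: the trifluoromethoxy member has the lower barrier.

How often such an estimate holds was counted on some computed cases of the class; for further cases it may hold less often.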